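Which carbon of the triple bond ends up on sulfur? I start from the structures. One molecule is `Fc1c(F)c(F)c([C:8]#[N+:1][S-:4])c(F)c1F`. A benzene ring with five fluorines sits on C8, C8 is triply bonded to N1, and N1 is joined to S4. N1 carries the formal plus charge, S4 the formal minus. The other molecule is `C[C:3]#[C:2]CO`. C3 bears the methyl group, C2 bears the hydroxymethyl group, and C2 and C3 share the triple bond.

C8 and S4 are the two ends of the first molecule. Both have to reach the alkyne. There are two ways to line the molecules up, and I write both down. Path 2 is `Fc1c(F)c(F)c([C:8]#[N+:1][S-:4])c(F)c1F.C[C:3]#[C:2]CO>>C[c:3]1[s:4][n:1][c:8](-c2c(F)c(F)c(F)c(F)c2F)[c:2]1CO`. Here C8-C2 forms and S4-C3 forms. Path 1 is `Fc1c(F)c(F)c([C:8]#[N+:1][S-:4])c(F)c1F.C[C:3]#[C:2]CO>>C[c:3]1[c:8](-c2c(F)c(F)c(F)c(F)c2F)[n:1][s:4][c:2]1CO`. Here C8-C3 forms and S4-C2 forms. In each path, C8-N1 and C2-C3 start as triple bonds and end inside the new ring. Each product as drawn holds a five-membered ring.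

The fork is clear. Now my questions. How far have the two new bonds come at each transition state? Does one of them run ahead of the other? How high is each barrier, and which path has the smaller one?

Bond orders are Wiberg bond orders in the IAO basis, at B3LYP-D3(BJ)/def2-SVP. I begin with the orientation that joins C8 to C2. C8-C2 has made 19% of its change in bond order at the transition state of path 2, and S4-C3 has made 19% of its change in bond order. Now the other orientation, the one that joins C8 to C3. C8-C3 has made 16% of its change in bond order at the transition state of path 1, and S4-C2 has made 18% of its change in bond order.

That settles the bonds for now. I turn to the heights, and I fix the convention: energies are given in electronic energy at ωB97M-V/def2-TZVP//B3LYP-D3(BJ)/def2-SVP in the gas phase, unless something else is named, and a barrier is counted from the separated molecules. At the geometry's own level, I take each path in turn. Path 2 has a 5.0 kcal/mol barrier in electronic energy above the separated molecules at B3LYP-D3(BJ)/def2-SVP in the gas phase on path 2. Path 1 has a 6.3 kcal/mol barrier in electronic energy above the separated molecules at B3LYP-D3(BJ)/def2-SVP in the gas phase on path 1.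

Now the main comparison, from the common zero. Going from path 1 to path 2 lowers the barrier in electronic energy above the separated molecules at ωB97M-V/def2-TZVP//B3LYP-D3(BJ)/def2-SVP in the gas phase by 1.4 kcal/mol, from 10.6 kcal/mol to 9.2 kcal/mol. I can state the verdict now: path 2 is favoured over path 1, of the paths computed.

What sets the two transition states apart? I check the overall progress. The two paths are about the same in the mean share of their change in bond order that the two forming bonds have made and the synchronicity, all at the transition state. What differs is the connectivity, and I keep my attention there.

Next I look inside each path. Does one new bond run ahead of its partner? At the transition state of path 2, C8-C2 and S4-C3 are about equally far along. At the transition state of path 1, S4-C2 and C8-C3 are about equally far along.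

Where on the path do the two saddle points stand? The transition state is early in both paths.

One question remains, and it concerns the products. Path 2 gives `C[c:3]1[s:4][n:1][c:8](-c2c(F)c(F)c(F)c(F)c2F)[c:2]1CO`. In this ring, the methyl-bearing C3 is bonded to S4, and the hydroxymethyl-bearing C2 is bonded to C8. Path 1 gives `C[c:3]1[c:8](-c2c(F)c(F)c(F)c(F)c2F)[n:1][s:4][c:2]1CO`. In this ring, the hydroxymethyl-bearing C2 is bonded to S4, and the methyl-bearing C3 is bonded to C8. How do the two products compare in energy? The reaction energy in electronic energy between the separate, relaxed molecules of the two sides at ωB97M-V/def2-TZVP//B3LYP-D3(BJ)/def2-SVP in the gas phase on path 2, -89.9 kcal/mol, is lower than that on path 1, -88.2 kcal/mol.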